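`O=[C:5]1[O:9][CH2:8][CH:1]=[CH:2][C@H:6]1C(F)F`

Which bonds have to be made and broken here, and between which atoms? C6-C5 and C8-O9 are the ones to watch in this drawing: `O=[C:5]1[O:9][CH2:8][CH:1]=[CH:2][C@H:6]1C(F)F>>O=[C:5]=[O:9].FC(F)/[CH:6]=[CH:2]\[CH:1]=[CH2:8]`.

The step drawn here, read from left to right, is a retro-hetero-Diels-Alder loss of carbon dioxide from a 3,6-dihydro-2-pyranone to a diene.

What do you have on the left? A six-membered cyclic ester, its ring running C5, O9, C8, C1, C2, C6 and back to C5. C5 is the carbonyl carbon, bearing the oxygen outside the ring and tied to the ring oxygen O9. C8 is a methylene carbon, C1 and C2 carry one hydrogen each and share the ring's double bond, and C6 is the stereocentre, with one hydrogen and the difluoromethyl group. What do you have on the right? Two molecules: carbon dioxide, built from C5 and its two oxygens, and an open-chain diene running C8, C1, C2, C6, with the difluoromethyl group at its C6 end. What is gone? C6-C5 breaks and C8-O9 breaks, and the ring is open. What is new? C6-C2 rises to a double bond, C1-C8 rises to a double bond, and O9-C5 rises to a double bond, while C2-C1 drops to a single bond. In the diene, C8 is a terminal methylene, and the difluoromethyl group and the vinyl end stand cis across C6-C2.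

The comparison is of electronic energies in the gas phase; a reaction energy is the difference between the separate, relaxed molecules of the two sides; the two levels differ in how the energy is computed, not in the structures: the geometries are those of B3LYP-D3(BJ)/def2-SVP. For this step the calculation gives a reaction energy of -1.6 kcal/mol at B3LYP/def2-SVP and of 3.4 kcal/mol at B3LYP-D3(BJ)/def2-SVP; the shift is +5.0 kcal/mol; the two levels give the reaction energy opposite signs. Within the class, over 492 counted steps, shifts run from +3.6 kcal/mol to +5.9 kcal/mol in eight cases of ten, with a median of +4.3 kcal/mol; among those counted, this step lies inside that span. For a further step of this class, its reaction energy at B3LYP/def2-SVP plus 4.3 kcal/mol stands for the one at B3LYP-D3(BJ)/def2-SVP, give or take 1.6 kcal/mol, that span's farthest reach from its median; that margin is on the change of level alone. For this step the rule yields -1.6 kcal/mol plus 4.3 kcal/mol, that is 2.7 kcal/mol, against 3.4 kcal/mol at B3LYP-D3(BJ)/def2-SVP; the two values lie 0.7 kcal/mol apart, inside the margin.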